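Student: Which bonds change in `COC(=O)O[C:12]1=[CH:4][CH:1]=[C:6](C)[CH2:13][CH2:8]1.[CH2:3]=[CH2:9]>>COC(=O)O[c:12]1[cH:4][cH:1][c:6](C)[cH:13][cH:8]1.[CH3:3][CH3:9]`, and how high is the barrier of this step?

Tutor: Two bonds have to be made, H13-C3 and H8-C9, and two have to be broken, H13-C13 and C8-H8. As drawn, from left to right, this step is a transfer of two hydrogens from a dihydroarene to an alkene, drawn as one step. The dihydroarene is a six-membered carbon ring that runs C12, C4, C1, C6, C13, C8, with double bonds drawn at C12-C4 and C1-C6 and a single bond between C4 and C1. C4 and C1 each bear one hydrogen. C13 and C8 are neighbouring methylene carbons, the two saturated ring atoms, each with two hydrogens, of which one is lost. C8 is joined to C12, which carries the methyl carbonate group through an oxygen atom. C13 is joined to C6, which carries a methyl group. C12 and C6 stand opposite each other in the ring. The alkene is ethene, whose carbons C3 and C9 each bear two hydrogens and nothing else. New in the products is a benzene ring over those six carbons, in which C13 and C8 each bear one hydrogen, and ethane, in which C3-C9 drops to a single bond and C3 and C9 each bear three hydrogens.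

Measured from the separated molecules, the two barriers share one level, B3LYP-D3(BJ)/def2-SVP, which also gave geometries and harmonic frequencies; each gas counts as ideal, 1 atm, 298.15 K; in this class two molecules meet at the saddle point. To reach a free energy of activation the electronic barrier is corrected for zero-point energy, for thermal enthalpy and, through minus the temperature times its change, for entropy. This step's barrier: 22.3 kcal/mol in electronic energy, 30.6 kcal/mol in free energy; the correction is +8.3 kcal/mol. The entropy term alone comes to +11.8 kcal/mol: at the saddle point two molecules move as one unit, and free motion has turned into vibration. 50 of this class's steps give a median correction of +8.7 kcal/mol; their middle four fifths span +8.4 kcal/mol to +9.8 kcal/mol; the step told here lies under that range. With only the electronic barrier of a further step in hand: add 8.7 kcal/mol, keep 1.1 kcal/mol as margin; at least four of five counted steps lay inside. Here: 22.3 kcal/mol plus 8.7 kcal/mol makes 31.0 kcal/mol, against 30.6 kcal/mol computed: 0.4 kcal/mol apart, inside the margin; the margin is the longer of that range's two sides from the median, so a step beyond the end nearer the median can still lie inside it. B3LYP-D3(BJ)/def2-SVP puts this step's electronic barrier too low: on the same geometries ωB97M-V/def2-TZVP gives 33.5 kcal/mol.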